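Look at the reactant `[H]/[N:3]=[C:8](/[CH:1]=[N:6]/N)[NH:9]C` with me, and start with what sits around the reacting atoms. C8 is the hub: it carries the imine nitrogen N3, which holds a hydrogen, the methylamino nitrogen N9, and the carbon C1. C1 bears one hydrogen and is doubly bonded to N6, and N6 carries an amino group. Now look at the product `C[NH:9][N:6](N)[CH:1]=[C:8]=[NH:3]`. Where has the methylamino group gone? It sits on N6. The bond N9-C8 breaks and the bond N9-N6 forms, so the group migrates along the chain. C1-N6 drops to a single bond, and C8-C1 rises to a double bond. That leaves C8 doubly bonded to both of its neighbours.

Which atoms take part at the saddle point? N9, C8, C1 and N6, and there the reacting atoms form a ring of four atoms. The saddle point and the minima on both sides of it were optimised at B3LYP-D3(BJ)/def2-SVP, and every other level is a single point on those structures.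

What do you want to know now? How high is the climb to this saddle point, and by how much does the number move when the level is changed? One convention before any energy: unless something else is named, an energy here is an electronic energy at B3LYP-D3(BJ)/def2-SVP in the gas phase, and a barrier is counted from the minimum at the reactant end of the path.

Take the shifts before the barriers themselves. Start with the level whose name stands closest to that of the geometries: set against B3LYP-D3(BJ)/def2-SVP, B3LYP/def2-SVP//B3LYP-D3(BJ)/def2-SVP raises the barrier, counted from the minimum at the reactant end of the path, by 1.1 kcal/mol, both in electronic energy in the gas phase. Then go to the other level: set against B3LYP-D3(BJ)/def2-SVP, M06-2X/def2-TZVP//B3LYP-D3(BJ)/def2-SVP moves the barrier, counted from the minimum at the reactant end of the path, by 0.3 kcal/mol, which counts as about the same, both in electronic energy in the gas phase.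

And the barriers, in the same order of levels? For this migration, keeping the structures of the saddle point and of the minima on both sides as B3LYP-D3(BJ)/def2-SVP gave them, the barrier in electronic energy above the minimum at the reactant end of the path in the gas phase is 86.3 kcal/mol at B3LYP-D3(BJ)/def2-SVP, 87.5 kcal/mol at B3LYP/def2-SVP and 86.1 kcal/mol at M06-2X/def2-TZVP.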